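The forecaster thought about which end of one molecule should bond to which end of the other. Here is the step as drawn: `CC(C)/[CH:1]=[S+:8]/[O-:3].C[C:9](C(F)(F)F)=[CH2:5]>>CC(C)[C@@H:1]1[S:8][O:3][C@@:9](C)(C(F)(F)F)[CH2:5]1`. The step drawn here, read from left to right, is a 1,3-dipolar cycloaddition of a sulfine (a thiocarbonyl oxide) to an alkene. Partner A is `CC(C)/[CH:1]=[S+:8]/[O-:3]`, which bears C1, O3 and S8, and partner B is `[CH2:5]=[C:9](C)C(F)(F)F`, which bears C5 and C9.

Reading the drawing: C1 bears the isopropyl group and is double-bonded to S8. S8 carries the formal positive charge and O3 the formal negative charge. C5 is a methylene end, and C9 bears a methyl group and a trifluoromethyl group. C1-C5 and O3-C9 are the two bonds that form. C1-S8 drops to a single bond, and C5-C9 drops to a single bond. The product is a five-membered ring of C1, S8, O3, C9 and C5.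

The forecaster reasoned that C1 would be the nucleophilic end of the dipole (probably a mistake, as in a sulfine that end is usually the oxygen) and O3 the more electronegative end. It reasoned that C5 would be the natural site of attack as an open methylene end. The forecaster argued that C9 would be harder to reach under its methyl and trifluoromethyl groups. Having taken C1 for the nucleophilic end, it thought oxygen the weaker nucleophile of the two ends. The forecaster concluded that C1-C5 should be the shorter of the two forming bonds at the saddle point and that O3-C9 should stay noticeably longer.

Then the height of the barrier. The forecaster thought sulfines sluggish toward simple alkenes. It reasoned that the trifluoromethyl group would polarize the alkene in a way that would suit the dipole poorly. Bringing two molecules together should add a penalty in free energy. From these costs the forecaster inferred a figure for the barrier. The forecaster reasoned that the product would be only moderately stabilized and that ring closure would be partial at the saddle point. It concluded that the transition state would sit in the central region of the path.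

Now the calculation. Along the path the bonds change in one stage. The optimised saddle point has a C1-C5 distance of 2.18 Å at the transition state, and the forecast of 2.20 Å for C1-C5 is 0.02 Å longer than the calculated value and counts as a hit. Turning to the carbon-oxygen bond, the same structure has an O3-C9 distance of 2.26 Å. The forecast of 2.50 Å for O3-C9 is 0.24 Å longer than the calculated value. The closed ring comes with a C1-C5 distance of 1.53 Å at the product end of the path and an O3-C9 distance of 1.43 Å.

How far have the bonds come at the saddle point? By bond order is meant the Wiberg bond order in the IAO basis, by charge the IAO charge, at B3LYP-D3(BJ)/def2-SVP. The two new bonds show a C1-C5 bond order of 0.40 at the transition state and an O3-C9 bond order of 0.26. The bonds already present in the partners show a C1-S8 bond order of 1.31, a C5-C9 bond order of 1.52 and an S8-O3 bond order of 1.16. C1-C5 has made 39% of its change in bond order, and O3-C9 has made 27% of its change in bond order. On average the two forming bonds stand at 33% of their change in bond order, with a synchronicity of 0.82 at the transition state. The blind forecast that the transition state would be central does not hold: this is an early transition state.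

Where does the charge go? Partner A has taken up 0.04 e of charge at the transition state, and partner B has given up 0.04 e of charge at the transition state. What about the frontier orbitals? Partner A has the HOMO of partner A at -6.7 eV at B3LYP-D3(BJ)/def2-SVP and the LUMO of partner A at -1.9 eV at B3LYP-D3(BJ)/def2-SVP. Partner B has the HOMO of partner B at -7.8 eV at B3LYP-D3(BJ)/def2-SVP and the LUMO of partner B at -0.6 eV at B3LYP-D3(BJ)/def2-SVP. The gap from the HOMO of partner A to the LUMO of partner B at B3LYP-D3(BJ)/def2-SVP, 6.1 eV, and the gap from the HOMO of partner B to the LUMO of partner A at B3LYP-D3(BJ)/def2-SVP, 5.9 eV, are about the same.

Now the energies. Energies are given in free energy (low modes after Grimme, 1 M) at ωB97M-V/def2-TZVP//B3LYP-D3(BJ)/def2-SVP in the gas phase, unless something else is named, and a barrier is counted from the separated molecules. What does it cost to bend each partner into its saddle-point shape? The electronic distortion energy of partner B at B3LYP-D3(BJ)/def2-SVP in the gas phase, 9.3 kcal/mol, is smaller than that of partner A, 13.2 kcal/mol. Against that cost stands an electronic interaction energy of -15.7 kcal/mol between the two distorted partners at the transition state at B3LYP-D3(BJ)/def2-SVP in the gas phase. The whole step comes with a reaction energy in free energy (low modes after Grimme, 1 M) between the separate, relaxed molecules of the two sides at ωB97M-V/def2-TZVP//B3LYP-D3(BJ)/def2-SVP in the gas phase that comes to -20.7 kcal/mol. For the climb, the calculation gives a barrier in electronic energy above the separated molecules at B3LYP-D3(BJ)/def2-SVP in the gas phase that comes to 6.9 kcal/mol. Last comes a barrier in free energy (low modes after Grimme, 1 M) above the separated molecules at ωB97M-V/def2-TZVP//B3LYP-D3(BJ)/def2-SVP in the gas phase that comes to 31.5 kcal/mol. The blind forecast of 29.0 kcal/mol for the barrier in free energy (low modes after Grimme, 1 M) above the separated molecules at ωB97M-V/def2-TZVP//B3LYP-D3(BJ)/def2-SVP in the gas phase lies 2.5 kcal/mol under the calculated value.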